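`C[Si](C)(C)C[NH2+:3][BH3-:8].C[CH:5]=[O:4]`

I start with what hangs on the reacting atoms, since that is all a drawing gives me. N3 carries a methylene group that leads on to a silicon with three methyl groups. N3 also carries two hydrogens, one of them H3, and it is bonded to B8. B8 carries three hydrogens, one of them H8. As drawn, N3 has a plus charge and B8 a minus charge. On the other partner, C5 carries a methyl group and one hydrogen of its own, and it is double-bonded to O4, which has no hydrogen at all.

Here is the reaction as drawn: `C[Si](C)(C)C[NH2+:3][BH3-:8].C[CH:5]=[O:4]>>C[Si](C)(C)C[NH:3][BH2:8].C[CH2:5][OH:4]`.

As drawn, from left to right, this step is a transfer of two hydrogens from an amine borane to a carbonyl group.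

Reading across the arrow, H8 leaves B8 and ends up on C5, and H3 leaves N3 and ends up on O4. Two bonds form, H3-O4 and H8-C5, and two break, H3-N3 and B8-H8. C5-O4 drops to a single bond, and the carbonyl partner comes out as ethanol. On the right, C5 has two hydrogens, B8 keeps two and N3 keeps one. N3 and B8 stay bonded to each other, and their formal charges are gone.

What the drawing leaves open is how the energy runs along the way. Bond orders are Wiberg bond orders in the IAO basis and charges are IAO charges. Unless something else is named, an energy here is an electronic energy at B3LYP-D3(BJ)/def2-SVP in the gas phase, and a barrier is counted from the complex of the two partners. The path has a single stage.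

Where on the way from left to right does the transition state lie? The transition state comes at 41% of the stretch of the path in which the bonds change.

Take H8, moving from B8 to C5, and H3, moving from N3 to O4: 41% into the stretch of the path in which the bonds change, the electronic energy at B3LYP-D3(BJ)/def2-SVP in the gas phase stands at 11.9 kcal/mol above the complex of the two partners; H3-O4 is 1.37 Å long (bond order 0.28), H8-C5 is 1.38 Å long (0.44), H3-N3 is 1.14 Å long (0.61), B8-H8 is 1.38 Å long (0.50).

How high is the climb to that transition state? The calculation gives an 11.9 kcal/mol barrier in electronic energy above the complex of the two partners at B3LYP-D3(BJ)/def2-SVP in the gas phase. Alongside it stands a 15.5 kcal/mol barrier in electronic energy above the complex of the two partners at ωB97M-V/def2-TZVP//B3LYP-D3(BJ)/def2-SVP in the gas phase.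

Does this transition state count as early or late? Judged by how far the bond changes have come at the transition state, 38% on average (under 40% early, over 60% late), the transition state is early; the per cent of the stretch says where it lies on the way, which is another measure.

Then look at O4, the new home of H3, and C5, the new home of H8: 98% into the stretch of the path in which the bonds change, the electronic energy at B3LYP-D3(BJ)/def2-SVP in the gas phase stands at 9.7 kcal/mol below the complex of the two partners; H3-O4 is 0.97 Å long (bond order 0.80), H8-C5 is 1.11 Å long (0.90), H3-N3 is 1.87 Å long (0.07), B8-H8 is 2.03 Å long (0.05). The point at 98% of that stretch is not the path's end: its energy stands 5.8 kcal/mol above the minimum at the product end of the path. Across the step, the calculation finds a -15.5 kcal/mol reaction energy in electronic energy between the minima at the two ends of the path at B3LYP-D3(BJ)/def2-SVP in the gas phase.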